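The reaction as drawn is `[CH:6]#[N+:5][CH2-:2].CCO[C:7]#[CH:3]>>CCO[C:7]1=[CH:3][CH:6]=[N:5][CH2:2]1`. On the left stand two small molecules, and the groups around their reacting atoms can be read off directly. In `[CH:6]#[N+:5][CH2-:2]` the chain has three heavy atoms. C6 carries one hydrogen and a triple bond to N5. N5 bears a formal positive charge and stands between C6 and C2. C2 is a methylene end with a formal negative charge, joined to N5 by a single bond. In `CCO[C:7]#[CH:3]` the two reacting atoms are the carbons of the triple bond, C3 and C7. C3 carries one hydrogen. C7 carries the ethoxy group through its oxygen, so the two ends of this triple bond differ.

Two bonds form: C6-C3, between the two carbons that carry one hydrogen each, and C2-C7, between the methylene end and the carbon with the ethoxy group. On the right, in `CCO[C:7]1=[CH:3][CH:6]=[N:5][CH2:2]1`, C3-C7 and C6-N5 are each drawn as a double bond, where the left side shows a triple bond. The ethoxy group stands on C7 on both sides of the arrow. The product as drawn holds a five-membered ring with one nitrogen in it.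

The step drawn here, read from left to right, is a 1,3-dipolar cycloaddition of a nitrile ylide to an alkyne.

Three things are open: the place of the transition state, the height of the barrier, and the progress of the bond changes at that transition state. For the energies to come, the level is B3LYP-D3(BJ)/def2-SVP in the gas phase, the energies are given in electronic energy and a barrier is counted from the complex of the two partners, unless something else is named. For the bonds, the charges are IAO charges and the bond orders are of Wiberg's kind, in the IAO basis. The path runs in one stage.

Where on the path does the transition state lie? The transition state lies at 23% of the stretch of the path in which the bonds change.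

The bonds to look at now are C6-C3 and C2-C7. Once 23% of the stretch of the path in which the bonds change lies behind, the electronic energy at B3LYP-D3(BJ)/def2-SVP in the gas phase has come to 11.0 kcal/mol above the complex of the two partners; C6-C3 measures 2.56 Å (bond order 0.20), C2-C7 measures 2.35 Å (0.21).

How high is the barrier? The calculation gives a barrier of 11.0 kcal/mol above the complex of the two partners, in electronic energy at B3LYP-D3(BJ)/def2-SVP in the gas phase. Beside it stands a barrier of 12.3 kcal/mol above the complex of the two partners, in electronic energy at ωB97M-V/def2-TZVP//B3LYP-D3(BJ)/def2-SVP in the gas phase.

How far have the bond changes come at the transition state? Judged by how far the bond changes have come at the transition state, 19% on average (under 40% early, over 60% late), the transition state is early; the per cent of the stretch says where it lies on the way, which is another measure.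

The next bonds to look at are C6-C3 and C2-C7. Once 49% of the stretch of the path in which the bonds change lies behind, the electronic energy at B3LYP-D3(BJ)/def2-SVP in the gas phase has come to 4.1 kcal/mol below the complex of the two partners; C6-C3 measures 2.30 Å (bond order 0.56), C2-C7 measures 2.01 Å (0.62). The path goes on beyond the point at 49% of that stretch: the energy there is still 94.5 kcal/mol above the minimum at the product end of the path. In the calculation, the step as drawn has a reaction energy that comes to -98.6 kcal/mol between the minima at the two ends of the path, in electronic energy at B3LYP-D3(BJ)/def2-SVP in the gas phase.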